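The bonds in this step change inside a ring of five atoms at the saddle point, and the reaction as drawn is `Clc1ccccc1[N:3]=[N+:8]=[N-:9].C[C:1](C)=[CH2:5]>>C[C:1]1(C)[N:3](c2ccccc2Cl)[N:8]=[N:9][CH2:5]1`. Those five atoms are N3, N8 and N9 of the azide chain and C1 and C5 of the alkene.

Start with the azide. N3 is the nitrogen attached to the benzene ring, and the chlorine stands on the ring carbon next to the one holding N3. N8 is the middle nitrogen of the chain and carries the formal plus charge. N9 is the end nitrogen and carries the formal minus charge. Now the alkene. C1 bears two methyl groups and has no hydrogen, while C5 is a methylene end with two hydrogens.

Each end of the azide chain has to reach one end of the double bond, and the drawing says which goes where. N3, the nitrogen with the aryl group, meets C1, the carbon with the two methyl groups. N9 meets the methylene end, C5. Two bonds form: N3-C1 forms and N9-C5 forms. Both belong to the same step, and no intermediate is drawn between the two sides of the reaction. C1-C5 drops to a single bond. N3-N8 drops to a single bond. N8-N9 is drawn as a double bond on both sides. The formal charges on N8 and N9 are absent from the product.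

What comes out is the product `C[C:1]1(C)[CH2:5][N:9]=[N:8][N:3]1c1ccccc1Cl`, which has a five-membered ring of three nitrogens in a row and two carbons. In that ring N3 has three single bonds, to the aryl group, to C1 and to N8. The chlorine and the two methyl groups stay where they are, and no bond to them changes.

Each number in a solvent rests on single points at the gas-phase geometries, in electronic energy at B3LYP-D3(BJ)/def2-SVP, and is set against the gas phase; the barrier is counted from the complex of the two partners; up to 0.5 kcal/mol counts as about the same. For this step the calculation finds a barrier of 19.5 kcal/mol in the gas phase. Acetonitrile lowers the barrier by 0.5 kcal/mol in the conductor-like model and lowers it by 1.5 kcal/mol in SMD: the first counts as about the same as in the gas phase. Toluene lowers the barrier by 0.2 kcal/mol in the conductor-like model and lowers it by 1.3 kcal/mol in SMD: the first counts as about the same as in the gas phase. Acetonitrile and toluene leave the barrier about where the other does, 0.3 kcal/mol apart, both in the conductor-like model. The charges are IAO charges. The labelled atoms are the three nitrogens N3, N8 and N9 of the azide chain and the two alkene carbons C1 and C5, and at them N3-C1 forms, N9-C5 forms, N3-N8 drops to a single bond and C1-C5 drops to a single bond. The labelled atoms bear 0.19 e less charge, whatever its sign, at the transition state than at the reactant end of the path. Of every 100 steps computed alike whose labelled atoms bear over 0.10 e less charge, signs aside, at the transition state, acetonitrile in the conductor-like model lowers the barrier in 31, leaves it about the same in 36 and raises it in 33: this step is one of the 36 with about the same barrier; in SMD acetonitrile lowers this step's barrier.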